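The bonds that have to change stand in this reaction, `CCC[C@H:9]1[CH2:5][CH2:1][C:2]1=O>>CCC[CH:9]=[C:2]=O.[CH2:5]=[CH2:1]`: C9-C5 and C1-C2 break, and C9-C2 and C5-C1 each rise to a double bond. The starting material is a ketone with a four-membered ring, `CCC[C@H:9]1[CH2:5][CH2:1][C:2]1=O`, and all four ring carbons carry labels. Walk round the ring. C2 is the carbonyl carbon, C9 is the ring carbon next to it that carries the propyl chain, C5 is the methylene joined to C9, and C1 is the methylene joined to C2. Of the two ring bonds at C2, C1-C2 breaks and C9-C2 rises to a double bond. Of the two ring bonds at C5, C9-C5 breaks and C5-C1 rises to a double bond. The two bonds that break sit opposite each other and share no atom, so the ring comes apart into two fragments of two carbons each. One fragment holds C9 and C2 with the oxygen and the propyl chain, and that is the ketene `CCC[CH:9]=[C:2]=O`. The other holds C5 and C1 with their four hydrogens, and that is ethylene, `C=C`. Every carbon keeps the hydrogens it has as drawn, so this is pure bond reshuffling in the carbon skeleton. The carbonyl group stays in place, and C2 ends up with double bonds on both sides, one to oxygen and one to C9. C9 keeps its propyl chain and its one hydrogen, but it is a stereocentre only on the left of the arrow. How high is the pass that turns this one ring into two molecules?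

Energies are electronic, at B3LYP-D3(BJ)/def2-SVP; the barrier is counted from the minimum at the reactant end of the path; each number in a solvent rests on single points at the gas-phase geometries and is set against the gas phase; 0.5 kcal/mol or less counts as about the same. For this ring cleavage the calculation finds a barrier of 50.8 kcal/mol in the gas phase. Acetonitrile lowers the barrier by 2.3 kcal/mol in the conductor-like model and lowers it by 1.4 kcal/mol in SMD. Toluene lowers the barrier by 1.2 kcal/mol in the conductor-like model and lowers it by 0.2 kcal/mol in SMD: the second counts as about the same as in the gas phase. Of the two solvents in the conductor-like model, acetonitrile gives the lower barrier, by 1.1 kcal/mol. Charges are IAO charges. The labelled atoms are the four ring carbons as drawn, C9, C5, C1 and C2, and the bonds that change at them are C9-C5 and C1-C2, which break, and C9-C2 and C5-C1, which each rise to a double bond. At the transition state the labelled atoms bear about as much charge, signs aside, as at the reactant end of the path. Of every 100 steps computed alike whose labelled atoms bear about as much charge, signs aside, at the transition state, acetonitrile in the conductor-like model lowers the barrier in 51, leaves it about the same in 33 and raises it in 16: this step is one of the 51 with the lower barrier; in SMD acetonitrile lowers this step's barrier.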